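`[CH:3]#[N+:2][S-:7].[CH:4]#[CH:5]>>[cH:3]1[n:2][s:7][cH:5][cH:4]1`

`c1ccc([C:3]#[N+:2][S-:7])cc1.[CH:4]#[CH:5]>>c1ccc(-[c:3]2[n:2][s:7][cH:5][cH:4]2)cc1`

The pair shown is made of two reactions of a single class: from left to right as drawn, a 1,3-dipolar cycloaddition of a nitrile sulfide to an alkyne each time.

In the hydrogen member and the phenyl member alike, the alkyne has a triple bond between C4 and C5 with one hydrogen on each carbon, and the nitrile sulfide has the chain C3, N2, S7, with a triple bond between C3 and N2, a positive formal charge on N2 and a negative formal charge on S7. Each left-hand side consists of these two separate molecules. Each right-hand side is one molecule with a five-membered ring. The ring runs C3, N2, S7, C5, C4 and closes back on C3. Two bonds stand on the right-hand side that the left-hand side lacks: C3-C4 forms, and S7-C5 forms. The triple bond between C3 and N2 and the triple bond between C4 and C5 are gone, and each of these atom pairs stays linked as a ring bond. The formal charges on N2 and S7 are absent on the right-hand side. The one group that is changed sits on C3: a hydrogen atom in the hydrogen member, a phenyl group in the phenyl member. On each side of both reactions it stands directly on C3, an atom whose bonds change.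

Lower means further towards the negative; at 1.0 kcal/mol or less apart, two reaction energies are too close to call; reactants and products keep the structures optimised at B3LYP-D3(BJ)/def2-SVP, where their harmonic frequencies are computed as well; both reaction energies are defined alike: the difference between the separate, relaxed molecules of the two sides, with the left-hand side subtracted; the reaction energies compared come from the single level B3LYP-D3(BJ)/def2-SVP, for the gas phase; each free energy is that of ideal gases at 1 atm and 298.15 K; a product that is one molecule has less free motion than the two reactants had, and only the free energy counts that loss of entropy.

The hydrogen member's reaction energy in electronic energy amounts to -86.9 kcal/mol, the phenyl member's to -82.3 kcal/mol; the difference comes to 4.6 kcal/mol, and the lower value belongs to the hydrogen member.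

In free energy the reaction energy of the hydrogen member is -71.5 kcal/mol and that of the phenyl member -66.8 kcal/mol; the difference comes to 4.7 kcal/mol, and the lower value belongs to the hydrogen member.

Subtracting the hydrogen member's reaction energy from the phenyl member's gives the energy of a formal exchange: the phenyl member's reaction forwards, the hydrogen member's backwards.

The step from electronic energy to free energy changes the reaction energy of the hydrogen member by +15.4 kcal/mol and that of the phenyl member by +15.5 kcal/mol; the difference reads +4.6 kcal/mol in electronic energy and +4.7 kcal/mol in free energy and so changes by 0.1 kcal/mol.

For this class the count runs over 363 pairs, which draw on 281 reactions: the median sizes are 16.9 kcal/mol for the shift of a reaction energy and 0.3 kcal/mol for the change of a difference; in eight pairs out of ten the change stays at 0.8 kcal/mol or less; 186 pairs can be ranked in electronic energy, and in free energy the ranking is unchanged in 170, reversed in none and lost, as too close, in 16; that count includes this pair.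

If the pair is a new one of this class, no correction is applied: the difference in electronic energy is taken over in free energy, and eight times out of ten that misses by 0.8 kcal/mol or less; of the 186 ranked pairs the ranking survives in 170; one reaction energy alone shifts by 16.9 kcal/mol in the median, at least double the 0.3 kcal/mol of a difference; the counts compare one setting with the other and give no verdict on the harmonic treatment.

The rule, applied to this pair, misses by 0.1 kcal/mol, within the 0.8 kcal/mol allowed; the ranking is the same both times: the hydrogen member lies lower in electronic energy and in free energy.

How often such an estimate holds was counted on some computed cases of the class; for further cases it may hold less often.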